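`O=[C:8]1[O:5][CH2:4][CH:7]=[CH:9][C@@H:1]1Cc1ccccc1`

Pair of lactone ring openings, same ring, one group swapped. Both reactants are six-membered rings: C8 carries the carbonyl oxygen, O5 links C8 to the methylene carbon C4, C7 and C9 share the ring double bond, and C1 closes the ring back onto C8. Two bonds break, C1-C8 and C4-O5, and carbon dioxide leaves. C1-C9 rises to a double bond, C7-C4 rises to a double bond, C9-C7 drops to a single bond, and O5-C8 rises to a double bond in the carbon dioxide. What remains is a diene running from C1 to C4.

The change sits on C1, a reacting atom. The benzyl member is `O=[C:8]1[O:5][CH2:4][CH:7]=[CH:9][C@@H:1]1Cc1ccccc1` and the 2-pyridyl member is `O=[C:8]1[O:5][CH2:4][CH:7]=[CH:9][C@H:1]1c1ccccn1`. In the benzyl member a methylene carbon stands between C1 and the phenyl ring. In the 2-pyridyl member the ring is bonded straight to C1.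

From the structures, the 2-pyridyl ring should overlap with the new double bond at C1 in the transition state. It should also pass on part of the conjugation of the pyridyl diene to that transition state. The forecaster reasoned that the methylene would insulate the phenyl ring in the benzyl member. That group would act much like a plain alkyl substituent. The forecaster expected the directly attached ring to give the lower barrier. The forecaster judged the gap from that conjugation and named a figure for it.

The level is ωB97M-V/def2-TZVP//B3LYP-D3(BJ)/def2-SVP in the gas phase and the energies are given in electronic energy, unless something else is named; a barrier is counted from the reactant at its lowest located minimum. The barriers first. The blind forecast that the 2-pyridyl member would have the lower barrier holds: the barrier in electronic energy above the reactant at its lowest located minimum at ωB97M-V/def2-TZVP//B3LYP-D3(BJ)/def2-SVP in the gas phase for the benzyl member, 44.4 kcal/mol, is higher than that for the 2-pyridyl member, 42.8 kcal/mol. The blind forecast of 3.0 kcal/mol for the gap by which the 2-pyridyl member would lie below the other, both barriers taken in electronic energy above the reactant at its lowest located minimum at ωB97M-V/def2-TZVP//B3LYP-D3(BJ)/def2-SVP in the gas phase, came out 1.4 kcal/mol too large, which counts as a hit. In the calculation, the barrier in electronic energy above the reactant at its lowest located minimum at ωB97M-V/def2-TZVP//B3LYP-D3(BJ)/def2-SVP in the gas phase of the 2-pyridyl member lies 1.6 kcal/mol below that of the benzyl member.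

Now each member's transition state. By bond order is meant the Wiberg bond order in the IAO basis, by charge the IAO charge, at B3LYP-D3(BJ)/def2-SVP. The group stands on C1. The bond to ask about next is C1-C8, then C4-O5. For these bonds and the atoms around them, the two members are about the same in the share of its change in bond order that C1-C8 has made, the share of its change in bond order that C4-O5 has made, the charge on C4, the charge on O5 and the charge on C8, all at the transition state. Within each member, C4-O5 is further along than C1-C8 at the transition state of the benzyl member, and at the transition state of the 2-pyridyl member, C4-O5 is further along than C1-C8. The transition state is central in both members.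

Then the atom carrying the group. On C1 itself, the charge on C1 at the transition state of the 2-pyridyl member, -0.19 e, is more negative than that at the transition state of the benzyl member, -0.16 e.

The step ends in carbon dioxide and the diene, and the reaction energy in electronic energy between the separate, relaxed molecules of the two sides at ωB97M-V/def2-TZVP//B3LYP-D3(BJ)/def2-SVP in the gas phase for the benzyl member, -0.1 kcal/mol, is higher than that for the 2-pyridyl member, -2.9 kcal/mol. To close, the barrier in electronic energy above the reactant at its lowest located minimum at B3LYP-D3(BJ)/def2-SVP in the gas phase for the 2-pyridyl member, 36.6 kcal/mol, is lower than that for the benzyl member, 39.0 kcal/mol.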